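What barrier does the step `CC(C)O[C:6]1=[CH:5][CH2:9][S:7][CH:8]=[CH:3]1>>CC(C)O/[C:6]([CH:5]=[CH2:9])=[CH:3]/[CH:8]=[S:7]` have, and how far does that number differ from one level of theory to the next?

S7-C9 is the one bond that has to break, and no two atoms that start apart end up bonded. The ring as drawn has six atoms, C6, C5, C9, S7, C8 and C3, with the isopropyl ether oxygen on C6 and C9 as the saturated ring carbon. Around the ring the remaining bonds reorganise. C5-C6 and C3-C8 each drop to a single bond, while C9-C5, C6-C3 and S7-C8 each rise to a double bond. The chain that results ends in a terminal double bond at C9 and a carbon-sulfur double bond at S7.

As drawn, from left to right, this step is a six-electron ring opening of a 2H-thiopyran, in which the bond from sulfur to the saturated ring carbon breaks, to an open-chain thiocarbonyl compound with a cis middle double bond.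

The saddle point and the minima on both sides were optimised at B3LYP-D3(BJ)/def2-SVP. Every other level here is a single point on those structures. Three questions are open. How high is the saddle point above the ring? Where does the open chain lie relative to the ring? What do the other levels give for the same structures?

The level is B3LYP-D3(BJ)/def2-SVP in the gas phase, the energies are given in electronic energy and a barrier is counted from the reactant at its lowest located minimum, unless something else is named. For the ring opening, the calculation gives a 19.4 kcal/mol barrier above the reactant at its lowest located minimum, in electronic energy at B3LYP-D3(BJ)/def2-SVP in the gas phase. The step as a whole comes with a reaction energy of 9.0 kcal/mol between the reactant and the product, each at its lowest located minimum, in electronic energy at B3LYP-D3(BJ)/def2-SVP in the gas phase.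

The next level to take is B3LYP/def2-SVP, which has the same basis set. Here the ring opening has a 19.4 kcal/mol barrier above the reactant at its lowest located minimum, in electronic energy at B3LYP/def2-SVP//B3LYP-D3(BJ)/def2-SVP in the gas phase. For the two ends of the step, this single point yields a reaction energy of 7.2 kcal/mol between the reactant and the product, each at its lowest located minimum, in electronic energy at B3LYP/def2-SVP//B3LYP-D3(BJ)/def2-SVP in the gas phase. From B3LYP-D3(BJ)/def2-SVP to B3LYP/def2-SVP//B3LYP-D3(BJ)/def2-SVP the barrier, counted from the reactant at its lowest located minimum, moves by 0.0 kcal/mol: the two values count as about the same; both barriers are in electronic energy in the gas phase.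

What of another functional? With M06-2X/6-311+G(d,p), the computed ring opening has a 25.4 kcal/mol barrier above the reactant at its lowest located minimum, in electronic energy at M06-2X/6-311+G(d,p)//B3LYP-D3(BJ)/def2-SVP in the gas phase. The two ends of the step are separated by a reaction energy of 12.3 kcal/mol between the reactant and the product, each at its lowest located minimum, in electronic energy at M06-2X/6-311+G(d,p)//B3LYP-D3(BJ)/def2-SVP in the gas phase. With B3LYP-D3(BJ)/def2-SVP as the reference, M06-2X/6-311+G(d,p)//B3LYP-D3(BJ)/def2-SVP gives a barrier, counted from the reactant at its lowest located minimum, that is 6.0 kcal/mol higher, in electronic energy in the gas phase.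

One basis set remains, in M06-2X/def2-TZVP. The ring opening there comes out as a 26.7 kcal/mol barrier above the reactant at its lowest located minimum, in electronic energy at M06-2X/def2-TZVP//B3LYP-D3(BJ)/def2-SVP in the gas phase. The same two structures give a reaction energy of 13.4 kcal/mol between the reactant and the product, each at its lowest located minimum, in electronic energy at M06-2X/def2-TZVP//B3LYP-D3(BJ)/def2-SVP in the gas phase. With B3LYP-D3(BJ)/def2-SVP as the reference, M06-2X/def2-TZVP//B3LYP-D3(BJ)/def2-SVP gives a barrier, counted from the reactant at its lowest located minimum, that is 7.3 kcal/mol higher, in electronic energy in the gas phase.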